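One bond has to be made and two have to be broken in `C[C:4](=O)[CH2:1][NH:6][NH:7]C(N)=O>>[NH:6]=[CH2:1].C[C:4](=O)[NH:7]C(N)=O`: N7-C4 forms, C1-C4 breaks and N7-N6 breaks. Steps of two public data sets, computed anew, with the same pattern of forming, breaking and order-changing bonds between the same elements make up its class. The starting material is an open chain, a semicarbazide carrying an acetonyl group, and no atom in it has a formal charge. Read from one end, a methyl group sits on the ketone carbon C4, C4 is bonded to the methylene carbon C1, C1 to the nitrogen N6, N6 to the nitrogen N7, and N7 to a carbonyl carbon that carries an amino group. C1 bears two hydrogens, and N6 and N7 bear one hydrogen each. As drawn, every one of these hydrogens stays on its atom. C4 keeps its methyl group and its oxygen through the step, and the carbonyl carbon on N7 keeps its oxygen and its amino group. The atoms C4, C1, N6 and N7 stand in a row in the chain, and the new bond joins the two ends of that row. At the saddle point the reacting atoms form a ring of four atoms. The two bonds that break lie at either end of the middle link, C1-N6, which rises to a double bond. The chain comes apart into two molecules. One is methanimine, with its new double bond between C1 and N6. The other is acetylurea, in which C4 now bears N7, and N7 stands between two carbonyl carbons. Counted from the minimum at the reactant end of the path: electronic energies, gas phase, geometries from B3LYP-D3(BJ)/def2-SVP throughout. At M06-2X/def2-TZVP this step's barrier is 75.7 kcal/mol, at ωB97M-V/def2-TZVP 73.7 kcal/mol: a move by -2.0 kcal/mol. Over 48 steps of the class, computed alike, that change has a median of -1.0 kcal/mol; its middle eight tenths run from -1.9 kcal/mol to 0.0 kcal/mol: this step lies under the lower end of that span. In eight of ten or more of these steps the class's median, added to the barrier at M06-2X/def2-TZVP, gave the barrier at ωB97M-V/def2-TZVP to within 1.0 kcal/mol: on a next step of the class computed alike allow for that much. For this step too the sum came within the allowance: 74.7 kcal/mol, 1.0 kcal/mol from its barrier at ωB97M-V/def2-TZVP; that allowance is the span's longer side: a step can lie beyond the nearer end of the span and within the allowance; without the median added the miss is 2.0 kcal/mol; this step is itself among the 48 steps counted.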